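The two paths discussed here share their starting structure and their product: `C[C:3](=[CH2:8])[O:5][CH2:2]/[CH:9]=[CH:4]/c1ccc(Cl)cc1>>C[C:3]([CH2:8][C@H:4](c1ccc(Cl)cc1)[CH:9]=[CH2:2])=[O:5]`. Reading the left side atom by atom, O5 carries two carbon neighbours. C3 bears a methyl group and is joined by a double bond to the methylene end C8. C2 is a methylene carbon joined to C9, and C9 is joined by a double bond to C4, which carries the para-chlorophenyl ring. The six atoms C8, C3, O5, C2, C9 and C4 thus form an open chain, with C8 and C4 at its two ends.

Between those ends one new bond has to be made: C8-C4 forms. In the same step O5-C2 breaks. The chain then rearranges: C3-O5 rises to a double bond, C2-C9 rises to a double bond, C8-C3 drops to a single bond and C9-C4 drops to a single bond. In the product, C4 carries the para-chlorophenyl ring, the new bond to C8 and the single bond to C9, while C3 is the carbonyl carbon of a methyl ketone.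

Nothing in this list of bonds tells the two paths apart. They differ by name alone: at the transition state the reacting atoms form a ring of six atoms, and on one path that ring lies roughly as in the chair form of cyclohexane, on the other roughly as in its boat form. Hereafter they are the chair path and the boat path.

Where bond order enters below, the bond orders are of Wiberg's kind, in the IAO basis, at B3LYP-D3(BJ)/def2-SVP. What stays open can be put as questions. How long are C8-C4 and O5-C2 at each saddle point, and how far has each come? How high is each barrier? And what, in the geometry, differs between the two transition states?

Take the chair path. Its optimised structure has 2.37 Å for C8-C4 and 1.97 Å for O5-C2 at the chair transition state. Which of the two bonds has come further? At the chair transition state, O5-C2 is further along than C8-C4. The boat path poses the same question. Its saddle point shows 2.45 Å for C8-C4 and 2.02 Å for O5-C2 at the boat transition state, and at the boat transition state, C8-C4 is less advanced than O5-C2. Set side by side, the two paths are about the same in the share of its change in bond order that C8-C4 has made and the share of its change in bond order that O5-C2 has made, all at the transition state. As to where each saddle point lies along its path, the transition state is central in both paths.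

How high does each saddle point stand? For all that follows, unless the sentence names something else, read every energy as electronic energy at ωB97M-V/def2-TZVP on geometries from B3LYP-D3(BJ)/def2-SVP in the gas phase and every barrier as measured from the reactant at its lowest located minimum. The two paths share one product, and their reaction energies come first: the reaction energy in electronic energy between the reactant and the product, each at its lowest located minimum at ωB97M-V/def2-TZVP//B3LYP-D3(BJ)/def2-SVP in the gas phase on the boat path, -17.3 kcal/mol, and that on the chair path, -17.3 kcal/mol, are about the same. The barriers are next. In the calculation, from the boat path to the chair path the barrier in electronic energy above the reactant at its lowest located minimum at ωB97M-V/def2-TZVP//B3LYP-D3(BJ)/def2-SVP in the gas phase goes down by 2.9 kcal/mol, from 35.6 kcal/mol to 32.7 kcal/mol. The chair path is favoured over the boat path, of the paths computed. A second pair of computed barriers stands beside these: the barrier in electronic energy above the reactant at its lowest located minimum at B3LYP-D3(BJ)/def2-SVP in the gas phase on the boat path, 29.4 kcal/mol, is higher than that on the chair path, 27.5 kcal/mol.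

What, then, differs between the two transition states in their geometry? At the breaking bond, O5-C2 at the chair transition state, 1.97 Å, is shorter than that bond at the boat transition state, 2.02 Å. At the forming bond, C8-C4 at the chair transition state, 2.37 Å, is shorter than that bond at the boat transition state, 2.45 Å. Does the barrier go along with the C8-C4 distance at the transition state?

In this pair the lower barrier in electronic energy above the reactant at its lowest located minimum at ωB97M-V/def2-TZVP//B3LYP-D3(BJ)/def2-SVP in the gas phase goes with the shorter C8-C4 distance at the transition state.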